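Let us put the whole step on the board: `c1(cc(Br)c(cc1)/C=C1/C(=O)/C(CN(C1)C)=C/c1ccc[n:6]c1)F.c1(F)ccc(cc1)[CH2:4][Br:1]>>Fc1ccc([CH2:4][n+:6]2cccc(c2)/C=C2\CN(C/C(=C\c3ccc(F)cc3Br)C2=O)C)cc1.[Br-:1]`. We begin with the substrate. N6 is the ring nitrogen of a pyridine ring and carries no substituent. The ring carbon on one side of N6 bears only hydrogen, and the carbon beyond it holds the carbon-carbon double bond that joins the ring to the piperidinone part of the molecule. In the fluorobenzyl bromide, C4 is a methylene carbon. It bears Br1 and a benzene ring, and that ring has fluorine para to C4. Two bonds change: N6-C4 forms and C4-Br1 breaks. In the products, N6 carries a formal positive charge and bromide stands apart with a negative charge.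

The change drawn is a substitution of halide by the ring nitrogen of a pyridine-type ring.

How high is the barrier of this step? Does the figure move when we change the kind of energy? Does it move when we change the zero?

For our opening figure, energies are gas-phase electronic energy, counted from the separated molecules, unless said otherwise. Both geometries and energies stem from OrbMol v2 (a neural network potential).

For this displacement, the computation finds a 21.6 kcal/mol barrier, in electronic energy, above the separated molecules. The barrier rests on a single starting conformer.

Now we leave electronic energy for free energy. In the treatment of low modes after Grimme, each vibration's entropy lies between that of a harmonic oscillator and that of a free rotor, the softer the vibration, the closer to the rotor, while zero-point energy and enthalpy stay harmonic. With that treatment, the barrier from the isolated molecules climbs by 15.4 kcal/mol as free energy (298 K and 1 atm, Grimme's treatment of low modes) replaces electronic energy. Next to our opening figure we write a 37.0 kcal/mol barrier, in free energy, above the separate molecules.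

For two partners, which zero do we take: the separate molecules, or the pair they form? The second choice gives a 29.6 kcal/mol barrier, in electronic energy, above the complex of both partners. The electronic barrier is 8.0 kcal/mol higher from the complex of the two partners than from the separated molecules. In free energy, the same choice gives a 31.5 kcal/mol barrier, in free energy, above the two partners' complex. The potential approximates ωB97M-V/def2-TZVPD.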